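Look at the reaction as drawn: `COC(OC)[C:5]#[N+:6][N-:2][C:7]1=[C:10]([CH3:1])CCC1>>COC(OC)/[CH:5]=[N:6]/[N:2]=[C:7]1/CCC[C:10]1=[CH2:1]`. What sits on the reacting atoms? C5 carries a dimethoxymethyl group and stands at the end of the nitrile imine, and C1 is the carbon of a methyl group on the ring carbon C10. As drawn, from left to right, this step is a [1,6] shift of hydrogen from a methyl group, cis to the dipole on the far carbon of the vinyl group, to the nitrile carbon of an N-vinyl nitrile imine, giving an azine. This shift is one of two rival steps of this nitrile imine, and this calculation does not show it to beat the other, ring closure to a 4H-pyrazole.

What is the molecule on the left? You have a dipole along C5, N6 and N2: N6 bears a formal positive charge, N2 a formal negative charge, and N2 is bonded to the ring carbon C7. C7 and C10 share the double bond of the ring. That ring has five members.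

And the molecule on the right? You read an azine with no formal charges, and its ring carries an exocyclic methylene group. Which bonds are new, and which are gone? H1-C5 forms and H1-C1 breaks, as H1 passes from C1 to C5. C5 now bears the former H1 beside the dimethoxymethyl group. C1-C10 rises to a double bond, and C7-N2 rises to a double bond too. C10-C7 drops to a single bond, and N6-C5 drops to a double bond.

Both levels are run on one set of geometries, from B3LYP-D3(BJ)/def2-SVP; the energies are electronic, in the gas phase; by reaction energy is meant the difference between the reactant and the product, each at its lowest located minimum. From B3LYP-D3(BJ)/def2-SVP to B3LYP-D3(BJ)/def2-TZVP this step's reaction energy goes from -21.9 kcal/mol to -24.2 kcal/mol; the shift is -2.3 kcal/mol. Among the 99 steps counted for this class, the median shift is -1.4 kcal/mol and eight of ten fall between -1.9 kcal/mol and -0.7 kcal/mol; this step, one of those counted, lies under that span. On a further step of the class, take 1.4 kcal/mol off its reaction energy at B3LYP-D3(BJ)/def2-SVP to estimate the one at B3LYP-D3(BJ)/def2-TZVP; 0.7 kcal/mol is the margin, as far as that span reaches from the median; what the margin covers is the shift's spread among the counted steps, not the error of either level. Applied to this step, the rule turns -21.9 kcal/mol into -23.3 kcal/mol (less 1.4 kcal/mol); the calculation at B3LYP-D3(BJ)/def2-TZVP has -24.2 kcal/mol, 0.9 kcal/mol away, outside the margin; without the median shift the two values lie 2.3 kcal/mol apart.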